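`CC(C)/[CH:7]=[S+:4]/[O-:1].C[Si](C)(C)[C:2]#[CH:3]>>CC(C)[C@H:7]1[S:4][O:1][CH:3]=[C:2]1[Si](C)(C)C`

`CC(C)/[CH:7]=[S+:4]/[O-:1].c1ccc([C:2]#[CH:3])nc1>>CC(C)[C@H:7]1[S:4][O:1][CH:3]=[C:2]1c1ccccn1`

One class holds both reactions shown: taken from left to right as drawn, either one is a 1,3-dipolar cycloaddition of a sulfine (a thiocarbonyl oxide) to an alkyne.

One swap separates the two: the trimethylsilyl member carries a trimethylsilyl group on the alkyne carbon C2, and the 2-pyridyl member carries a 2-pyridyl group on that same carbon, joined through the ring carbon next to the nitrogen. Left-hand side, both members: two separate molecules. One is the sulfine, with an isopropyl group on C7, C7 double-bonded to S4, and S4 bonded to O1, a formal plus on S4 and a formal minus on O1. The other is the terminal alkyne, C2 triple-bonded to C3, with a hydrogen on C3. Right-hand side, both members: one molecule, with a ring of five atoms running C7, S4, O1, C3, C2. Two bonds form, C7-C2 and O1-C3; these are what the left-hand side lacks. C7-S4 drops to a single bond, C2-C3 drops to a double bond, and the two formal charges are gone. The swapped group sits directly on an atom whose bonds change, on both sides: on the left C2 holds it as an alkyne carbon, on the right as a ring carbon bonded to C7 and C3.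

One definition serves both members: right-hand side less left-hand side, taken between the separate, relaxed molecules of the two sides; the level B3LYP-D3(BJ)/def2-SVP and electronic energy are common to the four reaction energies; the same structures, those optimised in the gas phase, are used in both media; two reaction energies within 1.0 kcal/mol of each other are too close to call; otherwise the more negative one is named as the lower.

In the gas phase the trimethylsilyl member shows a reaction energy of -62.8 kcal/mol, the 2-pyridyl member one of -71.2 kcal/mol; the 2-pyridyl member's reaction energy is the lower of the two, by 8.4 kcal/mol.

The reaction energies in a conductor-like polarizable continuum model of toluene are -60.0 kcal/mol (the trimethylsilyl member) and -67.9 kcal/mol (the 2-pyridyl member); the difference comes to 7.9 kcal/mol, and the lower value belongs to the 2-pyridyl member.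

The difference, the 2-pyridyl member's reaction energy less the trimethylsilyl member's, is what a formal exchange would cost or give: the 2-pyridyl member's reaction forwards together with the trimethylsilyl member's backwards.

Putting the conductor-like model of toluene in place of the gas phase shifts the trimethylsilyl member's reaction energy by +2.8 kcal/mol and the 2-pyridyl member's by +3.3 kcal/mol: the difference goes from -8.4 kcal/mol to -7.9 kcal/mol, a change of 0.5 kcal/mol.

In this class, where 566 pairs of 461 reactions are counted, one reaction energy shifts by 2.5 kcal/mol and a pair's difference by 0.3 kcal/mol (median sizes); in eight pairs out of ten the difference changes by 0.5 kcal/mol at most; for the 435 pairs that can be ranked in the gas phase, the ranking in the conductor-like model of toluene is the same in 422, reversed in none and too close to call in 13; that count includes this pair.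

Given a further pair from this class, the difference in the gas phase is kept as the estimate in the conductor-like model of toluene, with 0.5 kcal/mol either way covering eight cases out of ten; in 422 of the 435 ranked pairs the lower member stays the same; the 0.3 kcal/mol of a difference compares with 2.5 kcal/mol for a reaction energy on its own: at least double; the 0.5 kcal/mol reflects how the differences scatter, not how accurate the continuum model is.

This pair's own difference changes by 0.5 kcal/mol between the two settings, within the rule's 0.5 kcal/mol; in the gas phase as in the conductor-like model of toluene, the lower reaction energy belongs to the 2-pyridyl member.

How often such an estimate holds was counted on some computed cases of the class; for further cases it may hold less often.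

The def2-SVP basis is too small for the bonds of oxidised sulfur. B3LYP-D3(BJ)/def2-SVP puts the gas-phase reaction energies too low: on the same geometries ωB97M-V/def2-TZVP gives -48.3 kcal/mol for the trimethylsilyl member and -56.6 kcal/mol for the 2-pyridyl member.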